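`Brc1ccc(/[CH:9]=[CH:3]\[CH2:7][O:5][CH:4]=[CH2:1])cc1`

Six atoms make up the ring in which the bonds change, and at the transition state that ring is a boat: C1, C4, O5, C7, C3 and C9. In the starting material, `[CH2:1]=[CH:4][O:5][CH2:7]/[CH:3]=[CH:9]\c1ccc(Br)cc1`, these six atoms are drawn as an open chain, with five links in place and a gap between C9 and C1. Read along the chain from one end. C1 is a bare methylene end, double-bonded to C4. C4 carries one hydrogen and is tied to the ether oxygen O5. On its other side O5 is tied to C7, a methylene carbon. C7 is attached to C3, and C3 is double-bonded to C9. C3 and C9 each carry one hydrogen. C9 also carries the one substituent on the chain: a benzene ring with a bromine para to the point of attachment. That aryl ring and C7 stand on the same side of the double bond between C3 and C9.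

In this one step, C1-C9 forms and joins the two ends of the chain, while O5-C7 breaks and cuts the chain at the ether oxygen. C1-C4 drops to a single bond and C4-O5 rises to a double bond. C7-C3 rises to a double bond and C3-C9 drops to a single bond.

What comes out is `[CH2:7]=[CH:3][C@H:9]([CH2:1][CH:4]=[O:5])c1ccc(Br)cc1`, an aldehyde. O5 is now the carbonyl oxygen on C4, which keeps its one hydrogen. C1 is now a methylene link between C4 and C9. C9 is a saturated carbon holding four different groups: its hydrogen, the bromophenyl ring, C1 and C3. It is the product's one stereocentre, and the drawing gives one hand of it. C3 keeps its hydrogen and is double-bonded to C7, so C7, which once held the oxygen, is the methylene end of a vinyl group on C9. The bromine stays in its place on the aryl ring, and the aryl ring stays on C9.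

For this reaction's class there is a card, counted over 49 reactions that we computed ourselves; as drawn, each is a Claisen-type [3,3]-sigmatropic rearrangement of an allyl vinyl or allyl aryl ether, sulfide or amine, and each has a path that joins its two ends; all of them are computed here along the path that passes through a boat-shaped saddle point, start from a 6-substituted allyl vinyl ether, and vary in the (Z) group on the end carbon of the allyl part. The level is ωB97M-V/def2-TZVP//B3LYP-D3(BJ)/def2-SVP in the gas phase, the energies are electronic, and a barrier counts from the minimum at the reactant end of the path. The card's barriers have a median of 39.8 kcal/mol; eight of ten lie between 37.4 kcal/mol and 41.1 kcal/mol. The card's test on itself: each member is left out in turn and given the median of the others; the mean absolute error is 1.4 kcal/mol, and 82% of the estimates lie within two kcal/mol. For this reaction the estimate, the median of the other members, is 39.6 kcal/mol. The calculation gives a barrier of 40.4 kcal/mol. Against the card's middle eight tenths this barrier lies inside the span. At 0.8 kcal/mol too low, the estimate's miss is smaller than the card's mean error of 1.4 kcal/mol. At the saddle point, C1-C9: between 2.44 Å and 2.52 Å in eight of ten of the card's reactions, 2.49 Å by the card's estimate, 2.50 Å in the calculation; O5-C7: between 1.97 Å and 2.10 Å in eight of ten of the card's reactions, 2.03 Å by the card's estimate, 2.04 Å in the calculation. As judged by how far its bonds have changed, the saddle point is central.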